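`Fc1cccc([C:9]2=[C:4](C(F)(F)F)[C@@H:3]3CC[C@H:8]2[C:2]3=[O:6])c1>>[O+:6]#[C-:2].Fc1cccc([C:9]2=[CH:8]CC[CH:3]=[C:4]2C(F)(F)F)c1`

`FC(F)(F)[C:4]1=[C:9](Br)[C@@H:8]2CC[C@H:3]1[C:2]2=[O:6]>>[O+:6]#[C-:2].FC(F)(F)[C:4]1=[CH:3]CC[CH:8]=[C:9]1Br`

The two reactions drawn here belong to one class: read from left to right, each is a cheletropic loss of carbon monoxide from a cyclic ketone to a diene.

The 3-fluorophenyl member and the bromo member share one skeleton and one reaction. Each starts from a bridged bicyclic ketone: a six-membered carbon ring spanned by a one-carbon bridge, and that bridge is the carbonyl group. The carbonyl carbon C2 carries O6 and is bonded to the two bridgehead carbons, C3 and C8. On one side of the ring, two methylene groups link C3 and C8. On the other side stands the double bond C9-C4, with C4 bonded to C3 and C9 bonded to C8. C4 bears a trifluoromethyl group in both members.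

Two bonds break, C8-C2 and C3-C2, and these are the two that hold the bridge in the ring. No new bond between separate atoms forms. C2 leaves with O6 as carbon monoxide, and C2-O6 rises from a double to a triple bond. In the ring, C9-C4 drops to a single bond, and C8-C9 and C4-C3 each rise to a double bond. The products of each reaction are carbon monoxide and a cyclohexadiene that still carries its substituents on C9 and C4.

The one group that is changed sits on C9: a 3-fluorophenyl ring in the 3-fluorophenyl member, a bromine atom in the bromo member. C9 is bonded to C8, an end of the breaking bond C8-C2, so the group stands next to a reacting atom.

All barriers here are electronic energies from one level, B3LYP-D3(BJ)/def2-SVP; a gap is called only where it is larger than 1.0 kcal/mol; either member's barrier starts from the reactant at its lowest located minimum; no structure is optimised anew in the solvent model: the geometries are the gas-phase ones.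

The barriers in the gas phase are 35.4 kcal/mol for the 3-fluorophenyl member and 34.8 kcal/mol for the bromo member: 0.6 kcal/mol apart, and so too close to call.

In a conductor-like polarizable continuum model of acetonitrile the calculation gives 36.8 kcal/mol for the 3-fluorophenyl member and 35.6 kcal/mol for the bromo member; the gap is 1.2 kcal/mol, and the lower barrier is the bromo member's.

The 3-fluorophenyl member's barrier moves by +1.4 kcal/mol from the gas phase to the conductor-like model of acetonitrile, the bromo member's by +0.8 kcal/mol; the bromo member's barrier less the 3-fluorophenyl member's makes a gap of -0.6 kcal/mol before the change and of -1.2 kcal/mol after, a move of 0.6 kcal/mol.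

For the 320 pairs counted in this class, which 264 reactions make up, barriers move by 2.0 kcal/mol in the median, gaps by 0.3 kcal/mol, each taken without its sign; in eight of ten pairs the gap moves by 0.6 kcal/mol at most; 131 of the pairs have a gap that is called in the gas phase: in the conductor-like model of acetonitrile the order is kept in 116 of these, turned round in none and too close to call in 15; the count holds this pair too.

If a further pair of this class is in question, the gap in the gas phase stands for the gap in the conductor-like model of acetonitrile, give or take 0.6 kcal/mol in eight cases of ten; against a gap's 0.3 kcal/mol, a barrier's own median move is 2.0 kcal/mol: twice as much or more; how true the continuum model is lies outside these numbers.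

The gap of this pair moves by 0.6 kcal/mol, which lies within the 0.6 kcal/mol of eight in ten; the order of the two is too close to call in the gas phase and called in the conductor-like model of acetonitrile, with the bromo member the lower.

How often such an estimate holds was counted on some computed cases of the class; for further cases it may hold less often.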